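In the forecaster's view, the first thing to weigh would be what the unpaired electron of the isopropyl radical meets at the alkene of the substrate. The step as drawn: `c12cc(c(C(C)=O)cc2c[c:8](o1)[C:6](C)=[CH2:9])OC.C[CH:5]C>>[CH:5](C)(C)[CH2:9][C:6]([c:8]1cc2c(cc(OC)c(c2)C(C)=O)o1)C`. The step is an attack of a carbon radical at the unsubstituted end of a vinyl arene.

In the substrate, C9 is the methylene end of the double bond and carries only hydrogens. C6 carries a methyl group and is joined to the ring carbon C8, which is bonded to the ring oxygen. The fused ring system also carries a methoxy group and an acetyl group on neighbouring carbons of its benzene ring. C5 is the central carbon of the isopropyl radical. Between the two sides C9-C5 forms and C9-C6 becomes a single bond, and the product has its unpaired electron drawn on C6.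

The forecaster expected a tertiary radical at C6, stabilised by its methyl group and by delocalisation into the ring system. It reasoned that the step should be clearly exothermic, since a carbon-carbon single bond would replace a pi bond and a stabilised radical would result. The forecaster concluded that the transition state should be early, with a long forming bond. The forecaster pictured the isopropyl radical as fairly nucleophilic, so polar assistance from the acetyl group should help a little. It judged that group too remote to have more than a weak influence. The forecaster reasoned that the weak attraction between the two partners before reaction would add to the electronic barrier. It argued that stiffening the soft motions between the partners would cost some further entropy, and it thought this should add to the free energy barrier.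

For the numbers, energies are gas-phase free energy (Grimme's treatment of low modes, at 298 K and 1 atm), counted from the complex of the two partners. The coordinates and energies were obtained with a neural network potential, OrbMol v2.

The energy balance of the step is a reaction energy of -27.1 kcal/mol between the minima at either end. The step itself carries a barrier of 8.0 kcal/mol. The blind guess of 8.0 kcal/mol for the barrier was right to the printed digit. Only one starting conformer and arrangement of the partners was followed.

Now the geometry. The old double bond appears as C9-C6 at 1.33 Å at the path's reactant end, C9-C6 at 1.35 Å in the transition state and C9-C6 at 1.50 Å at the path's end. The link from the alkene into the ring has C6-C8 of length 1.46 Å in the path's first minimum, C6-C8 at 1.44 Å in the transition state and C6-C8 at 1.38 Å at the product end. The new bond remains. The calculation gives it as C9-C5 at 1.54 Å at the end of the path and C9-C5 at 2.38 Å in the transition state. The forecast of 2.35 Å for C9-C5 turned out 0.03 Å too short. The potential imitates ωB97M-V/def2-TZVPD.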